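Look at the two molecules before anything else. The first partner is `[CH3:7][N:2]=[CH2:3]`: a methylene carbon C3 doubly bonded to N2, and on N2 a methyl group whose carbon is C7 and one of whose hydrogens is H7. The second partner is `CC(O)[N:6]=[CH2:9]`: again a terminal methylene, C9, doubly bonded to a nitrogen, N6, and N6 carries a carbon that bears a methyl group and a hydroxyl group. The product is `CC(O)[N:6]([CH2:3][N:2]=[CH2:7])[CH3:9]`.

Which bonds have to change? Compare the drawings. C3-N6 forms and C9-H7 forms. C7-H7 breaks. C3-N2 drops to a single bond, C9-N6 drops to a single bond, and C7-N2 rises to a double bond. The reacting atoms H7, C7, N2, C3, N6 and C9 form a ring of six atoms at the transition state.

What would you say about the course of this from the structures alone? A forecaster who saw no number reasoned that the lone pair on N6 would attack the imine carbon C3 as the natural opening event. It reasoned that positive character would then build on N6 and negative character on N2. The forecaster thought that this would weaken the neighbouring bond from C7 to H7 and set up the passage of H7 to C9. The heavy-atom bond was therefore expected to go ahead of the hydrogen migration. The forecaster expected that the path would run in two stages through its single transition state. The forecaster argued that a strong bond from carbon to hydrogen must be broken between two imines with no catalyst, so the climb should be costly. It expected the transition state to lie in the middle of the path.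

Now walk along the computed path. Two conventions come before the numbers: energies are given in electronic energy at B3LYP-D3(BJ)/def2-SVP in the gas phase, unless something else is named, and a barrier is counted from the complex of the two partners, and the bond orders are of Wiberg's kind, in the IAO basis.

Where do the atoms stand near the reactant end? Keep your eye on the distance from N6 to C3 and on the hydrogen still sitting on C7: 24% into the stretch of the path in which the bonds change, the electronic energy at B3LYP-D3(BJ)/def2-SVP in the gas phase stands at 19.9 kcal/mol above the complex of the two partners; C9-H7 is 2.17 Å long (bond order 0.04), C3-N6 is 1.99 Å long (0.28), C7-H7 is 1.12 Å long (0.90).

Next, look at the top of the profile, and ask again where H7 is between its two carbons. There, 63% into that stretch the energy stands at 28.5 kcal/mol; C9-H7 is 1.76 Å long (bond order 0.21), C3-N6 is 1.59 Å long (0.77), C7-H7 is 1.20 Å long (0.73). You can place that point at once, for the transition state comes at 63% of the stretch of the path in which the bonds change.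

How high is the climb? The path's own top corresponds to a barrier of 28.5 kcal/mol in electronic energy above the complex of the two partners at B3LYP-D3(BJ)/def2-SVP in the gas phase. A single-point energy on the same geometries yields a barrier of 33.7 kcal/mol in electronic energy above the complex of the two partners at ωB97M-V/def2-TZVP//B3LYP-D3(BJ)/def2-SVP in the gas phase. On the height, the blind forecast of 32.0 kcal/mol for the barrier in electronic energy above the complex of the two partners at B3LYP-D3(BJ)/def2-SVP in the gas phase was 3.5 kcal/mol too high.

Do the bonds go one by one? The blind forecast that C3-N6 would change before C7-H7 along the path holds: along the path C3-N6 changes before C7-H7. Concerning the hydrogen's arrival at C9, along the path C3-N6 changes before C9-H7.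

And the character of the saddle point? The blind forecast that the transition state would be central does not hold: judged by how far the bond changes have come, the transition state is early.

That leaves the form of the path as a whole, where the forecast that the path would run in two stages does not hold: the path runs in one stage.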